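`C[C:1]([CH:9]=[CH2:7])=[CH2:6].NC(=O)[CH:2]=[CH2:4]`

What happens to the barrier of this ring closure when the methyl group on C1 of the diene is replaced by a trifluoromethyl group?

Good question, and the drawings alone take us quite a way. The two dienes are `[CH2:7]=[CH:9][C:1](=[CH2:6])C` and `[CH2:7]=[CH:9][C:1](=[CH2:6])C(F)(F)F`, and the other molecule in both reactions is `[CH2:4]=[CH:2]C(N)=O`. The amide group sits on C2, an atom that gains a bond. The two new bonds are C7-C2 and C6-C4, and the reacting atoms close a ring of six. The varied group sits on C1, which gains no new bond to the other molecule. It stands one atom along from C6, where C6-C4 forms. Around the ring, C9-C1 rises to a double bond. C1-C6 drops to a single bond, C7-C9 drops to a single bond, and C2-C4 drops to a single bond.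

From the structures alone, a forecaster would expect the amide group to pull electron density out of the C2-C4 double bond. The diene should then supply the electrons. The forecaster reasoned that the barrier would depend on how much electron density the diene carries. The methyl group on C1 should push density into the diene, and the trifluoromethyl group should drain it. The forecaster expected the methyl member to have the lower barrier, and it guessed the size of the gap between the two.

Now the energies. Barriers are counted from the separated molecules; unless something else is named they are given in electronic energy, in the gas phase, at ωB97M-V/def2-TZVP//B3LYP-D3(BJ)/def2-SVP. The members are compared by their endo transition states, and the exo ones are left out. The blind forecast that the methyl member would have the lower barrier does not hold: the barrier in electronic energy above the separated molecules at ωB97M-V/def2-TZVP//B3LYP-D3(BJ)/def2-SVP in the gas phase for the methyl member, 17.4 kcal/mol, is higher than that for the trifluoromethyl member, 16.0 kcal/mol. On the size of the gap, the blind forecast of 3.0 kcal/mol for the gap by which the methyl member would lie below the other, both barriers taken in electronic energy above the separated molecules at ωB97M-V/def2-TZVP//B3LYP-D3(BJ)/def2-SVP in the gas phase, came out 4.4 kcal/mol too large. Going from one member to the other, the barrier in electronic energy above the separated molecules at ωB97M-V/def2-TZVP//B3LYP-D3(BJ)/def2-SVP in the gas phase of the trifluoromethyl member lies 1.4 kcal/mol below that of the methyl member.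

Now look at the two transition states. Bond orders are Wiberg bond orders in the IAO basis, at B3LYP-D3(BJ)/def2-SVP. Take C6-C4, the forming bond one atom along from C1, and set C7-C2 beside it. C6-C4 at the transition state of the trifluoromethyl member, 2.13 Å, is shorter than C7-C2, 2.45 Å. In the methyl member, C7-C2 at the transition state of the methyl member, 2.43 Å, is longer than C6-C4, 2.11 Å. At the transition state of the methyl member, C7-C2 is less advanced than C6-C4. Set side by side, the two members are about the same in the C7-C2 distance, the C6-C4 distance, the mean share of their change in bond order that the two forming bonds have made and the synchronicity, all at the transition state. The transition state is early in both members.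

Where does the step end? Each product is a six-membered ring, `NC(=O)[C@H]1CC=C(C(F)(F)F)CC1` and `CC1=CC[C@@H](C(N)=O)CC1`. The reaction energy in electronic energy between the separate, relaxed molecules of the two sides at ωB97M-V/def2-TZVP//B3LYP-D3(BJ)/def2-SVP in the gas phase for the trifluoromethyl member, -50.6 kcal/mol, is lower than that for the methyl member, -47.4 kcal/mol. Finally, the barrier in electronic energy above the separated molecules at B3LYP-D3(BJ)/def2-SVP in the gas phase for the trifluoromethyl member, 8.9 kcal/mol, is lower than that for the methyl member, 10.3 kcal/mol.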